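The structures as drawn place the groups on the reacting atoms: `CC/[CH:6]=[N+:9](/C)[CH2-:1].CO[C:7]#[C:8]C>>CC[C@@H:6]1[N:9](C)[CH2:1][C:8](C)=[C:7]1OC`. In the ylide, C6 carries an ethyl group and a hydrogen, and C1 is an unsubstituted methylene end with the formal negative charge. N9 stands between them and bears a methyl group and the formal positive charge. On the alkyne, C7 carries the methoxy group and C8 a methyl group. C6-C7 and C1-C8 are the two bonds that form, and the ring that closes has five atoms: C6, C7, C8, C1 and N9.

As drawn, from left to right, this step is a 1,3-dipolar cycloaddition of an azomethine ylide to an alkyne.

The forecaster reasoned that an ylide with no withdrawing group would have a high filled frontier orbital and would be a very reactive partner. Such reactivity should keep the barrier low. The forecaster judged that the methoxy group on C7 would make C8 the more electron-rich alkyne carbon. Pairing C1 with C8 would then be the less favourable electronic match, and this should lift the barrier somewhat above that of the best-matched orientation. The forecaster expected a release of energy on closing the ring, since two new carbon-carbon single bonds would form while only one alkyne pi bond and the ylide's pi system would be consumed. The ylide should also lose its charge-separated character.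

For the numbers that follow, the level is ωB97M-V/def2-TZVP//B3LYP-D3(BJ)/def2-SVP in the gas phase, the energies are given in electronic energy and a barrier is counted from the separated molecules, unless something else is named. The calculation finds a barrier that comes to 3.2 kcal/mol in electronic energy above the separated molecules at ωB97M-V/def2-TZVP//B3LYP-D3(BJ)/def2-SVP in the gas phase. The blind forecast of 15.0 kcal/mol for the barrier in electronic energy above the separated molecules at ωB97M-V/def2-TZVP//B3LYP-D3(BJ)/def2-SVP in the gas phase was 11.8 kcal/mol too high.

The same saddle point can be quoted in other kinds of energy. The zero-point term brings a barrier that comes to 5.0 kcal/mol in electronic energy with zero-point energy above the separated molecules at ωB97M-V/def2-TZVP//B3LYP-D3(BJ)/def2-SVP in the gas phase. Enthalpy yields a barrier that comes to 4.2 kcal/mol in enthalpy above the separated molecules at ωB97M-V/def2-TZVP//B3LYP-D3(BJ)/def2-SVP in the gas phase. The harmonic free energy presents a barrier that comes to 18.8 kcal/mol in free energy (harmonic, 1 atm) above the separated molecules at ωB97M-V/def2-TZVP//B3LYP-D3(BJ)/def2-SVP in the gas phase. Treating the low modes after Grimme leads to a barrier that comes to 18.7 kcal/mol in free energy (low modes after Grimme, 1 atm) above the separated molecules at ωB97M-V/def2-TZVP//B3LYP-D3(BJ)/def2-SVP in the gas phase.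

The standard state of a free energy for dissolved molecules fixes the concentration to which every species is referred, here the molar one, in place of a reference pressure. The harmonic treatment on this standard state gives a barrier that comes to 16.9 kcal/mol in free energy (harmonic, 1 M) above the separated molecules at ωB97M-V/def2-TZVP//B3LYP-D3(BJ)/def2-SVP in the gas phase. With low modes after Grimme, the same standard state gives a barrier that comes to 16.8 kcal/mol in free energy (low modes after Grimme, 1 M) above the separated molecules at ωB97M-V/def2-TZVP//B3LYP-D3(BJ)/def2-SVP in the gas phase.

The starting point of the count can move as well. The two partners form a complex at the reactant end of the path, and from that minimum the calculation counts a barrier that comes to 6.6 kcal/mol in electronic energy above the complex of the two partners at ωB97M-V/def2-TZVP//B3LYP-D3(BJ)/def2-SVP in the gas phase. The harmonic free energy on the molar standard state then shows a barrier that comes to 10.6 kcal/mol in free energy (harmonic, 1 M) above the complex of the two partners at ωB97M-V/def2-TZVP//B3LYP-D3(BJ)/def2-SVP in the gas phase.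

The step ends in `CC[C@H]1C(OC)=C(C)CN1C`. The path shows a reaction energy of -88.3 kcal/mol in electronic energy between the minima at the two ends of the path at ωB97M-V/def2-TZVP//B3LYP-D3(BJ)/def2-SVP in the gas phase. The functional of the geometries shows a reaction energy of -83.7 kcal/mol in electronic energy between the minima at the two ends of the path at B3LYP-D3(BJ)/def2-SVP in the gas phase. The two sides show a reaction energy of -93.3 kcal/mol in electronic energy between the separate, relaxed molecules of the two sides at ωB97M-V/def2-TZVP//B3LYP-D3(BJ)/def2-SVP in the gas phase. The blind forecast of -62.0 kcal/mol for the reaction energy in electronic energy between the separate, relaxed molecules of the two sides at ωB97M-V/def2-TZVP//B3LYP-D3(BJ)/def2-SVP in the gas phase was 31.3 kcal/mol too high.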